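What happens to the bonds, and what barrier does the step carry, in `CC(=O)[CH:2]=[N+:5]=[N-:3].C[C:6]#[C:7]c1ncco1>>CC(=O)[C@H:2]1[N:5]=[N:3][C:6](C)=[C:7]1c1ncco1`? In the diazo compound, C2 bears an acetyl group and one hydrogen and is double-bonded to N5, which carries a formal positive charge; N5 is also double-bonded to the terminal N3, which carries a formal negative charge. In the alkyne, C6 and C7 are joined by the triple bond; C6 bears a methyl group and C7 an oxazole ring, attached through the ring carbon that stands between the ring nitrogen and the ring oxygen. As drawn, from left to right, this step is a 1,3-dipolar cycloaddition of a diazo compound to an alkyne. Two bonds form: C2-C7 joins the carbon of the diazo compound to the oxazole-bearing alkyne carbon, and N3-C6 joins the terminal nitrogen to the methyl-bearing alkyne carbon. C2-N5 drops to a single bond, and C7-C6 drops to a double bond. The product holds a new five-membered ring of C2, N5, N3, C6 and C7, with N5 and N3 formally neutral; C2 is now a stereocentre bearing the acetyl group, its hydrogen, N5 and C7. Both barriers are electronic energies in the gas phase, counted from the complex of the two partners, on geometries from B3LYP-D3(BJ)/def2-SVP. Between B3LYP-D3(BJ)/def2-SVP and B3LYP-D3(BJ)/def2-TZVP this step's barrier moves by +1.0 kcal/mol: from 24.8 kcal/mol to 25.8 kcal/mol. The moves of 54 steps computed alike in its class have the median +0.7 kcal/mol; eight of ten of those steps lie between 0.0 kcal/mol and +1.2 kcal/mol: this step lies inside that span. In eight of ten or more of these steps the class's median, added to the barrier at B3LYP-D3(BJ)/def2-SVP, gave the barrier at B3LYP-D3(BJ)/def2-TZVP to within 0.7 kcal/mol: on a next step of the class computed alike allow for that much. If nothing is added, this step's barrier at B3LYP-D3(BJ)/def2-SVP is 1.0 kcal/mol off the one at B3LYP-D3(BJ)/def2-TZVP; the median puts the sum at 25.5 kcal/mol, a distance of 0.3 kcal/mol: within the allowance. The 54 steps counted do not include this step.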